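Question: for the fragmentation `C[C:5](=O)[CH2:2][NH:8][NH:9]C>>C/[N:9]=[NH+:8]/[CH2-:2].C[CH:5]=O`, how does the computed barrier differ among the levels applied to one set of optimised structures?

Answer. The bonds come before anything else. C5-H9 forms. C2-C5 breaks, and N9-H9 breaks. In the reactant `C[C:5](=O)[CH2:2][NH:8][NH:9]C` the acetyl carbon C5 is bonded to the methylene carbon C2. C2 is bonded to N8, and N8 to N9, which carries a methyl group and the hydrogen H9. When H9 passes from N9 to C5 and the link between C5 and C2 is cut, the acetyl part leaves as the aldehyde `C[CH:5]=O`. What remains is the chain of C2, N8 and N9, drawn as `[CH2-:2]/[NH+:8]=[N:9]/C` with a negative formal charge on C2 and a positive one on N8. In the drawn structures N8-N9 rises to a double bond. At the saddle point the reacting atoms H9, C5, C2, N8 and N9 form a ring of five atoms.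

Two things are open. How high is the barrier of this step? By how much does that number differ when the energy is taken at another level? The saddle point and the minima on both sides were optimised once, and every other level is a single point on those structures. For the energies a convention is needed: the level is B3LYP-D3(BJ)/def2-SVP in the gas phase and the energies are given in electronic energy, unless something else is named; a barrier is counted from the minimum at the reactant end of the path.

The shifts are taken up ahead of the barriers, beginning with the same method stripped of its dispersion term. Set against B3LYP-D3(BJ)/def2-SVP, B3LYP/def2-SVP//B3LYP-D3(BJ)/def2-SVP moves the barrier, counted from the minimum at the reactant end of the path, by 0.7 kcal/mol, which counts as about the same, both in electronic energy in the gas phase. Next is the Minnesota method with the triple-zeta basis set. Set against B3LYP-D3(BJ)/def2-SVP, M06-2X/def2-TZVP//B3LYP-D3(BJ)/def2-SVP raises the barrier, counted from the minimum at the reactant end of the path, by 9.1 kcal/mol, both in electronic energy in the gas phase. The range-separated method completes the series. Set against B3LYP-D3(BJ)/def2-SVP, ωB97M-V/def2-TZVP//B3LYP-D3(BJ)/def2-SVP raises the barrier, counted from the minimum at the reactant end of the path, by 8.6 kcal/mol, both in electronic energy in the gas phase.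

Now the barriers themselves, in the same order of levels. The barrier in electronic energy above the minimum at the reactant end of the path in the gas phase, always with the saddle point and the minima on both sides as optimised at B3LYP-D3(BJ)/def2-SVP, comes to 58.7 kcal/mol at B3LYP-D3(BJ)/def2-SVP, 59.3 kcal/mol at B3LYP/def2-SVP, 67.7 kcal/mol at M06-2X/def2-TZVP and 67.2 kcal/mol at ωB97M-V/def2-TZVP.

What does the step cost between the minima at its two ends? For the geometry's own level the calculation finds a reaction energy in electronic energy between the minima at the two ends of the path at B3LYP-D3(BJ)/def2-SVP in the gas phase that comes to 34.0 kcal/mol. Next to it stands a reaction energy in electronic energy between the minima at the two ends of the path at B3LYP/def2-SVP//B3LYP-D3(BJ)/def2-SVP in the gas phase that comes to 33.1 kcal/mol. The third level yields a reaction energy in electronic energy between the minima at the two ends of the path at M06-2X/def2-TZVP//B3LYP-D3(BJ)/def2-SVP in the gas phase that comes to 39.2 kcal/mol. The fourth entry is a reaction energy in electronic energy between the minima at the two ends of the path at ωB97M-V/def2-TZVP//B3LYP-D3(BJ)/def2-SVP in the gas phase that comes to 40.2 kcal/mol.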